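On seeing `C=[CH:1][C:7](=C)/[N:9]=[CH:4]\C` beside `C=[C-:7]/[N+:9]([CH:1]=C)=[CH:4]\C`, the forecaster thought of a vinyl group that moves from a carbon to the neighbouring nitrogen. The drawn structures allow that much to be read without any calculation. C1 is the inner carbon of the vinyl group and is bonded to C7. C7 carries a methylene group and N9. In the product C7-C1 breaks and C1-N9 forms. C7 is then drawn with a negative formal charge and N9 with a positive one.

What would a careful reader have to know next? How the saddle point looks, how long the two bonds are there, and how high it lies. The forecaster pictured C1 bridging between C7 and N9 as it migrates. It reasoned that a neutral molecule would turn into a species with separated charges. The forecaster judged the negative carbon to be poorly supported by its one methylene neighbour, and it thought that no solvent would help. The product should therefore lie high in energy, and the forecaster concluded that the transition state would come late. The forecaster assumed that the barrier would stem chiefly from the separation of charge. For the geometry it expected C1 to stand closer to N9 than to C7. The new bond should already be fairly short, and the old one should be stretched past its normal length.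

Now the numbers, one question at a time. Is the stationary point a true saddle point? The optimised structure has a single imaginary frequency of 531i cm-1. How close has C1 come to the nitrogen? The saddle point shows C1-N9 measuring 1.55 Å at the transition state, to be set beside C1-N9 measuring 1.43 Å at the product end of the path. On this distance, the blind forecast of 1.78 Å for C1-N9 at the transition state came out 0.23 Å too long. How much has the old bond given way? It starts with C7-C1 measuring 1.47 Å at the reactant end of the path, and the calculation finds C7-C1 measuring 1.74 Å at the transition state. The forecast of 1.98 Å for C7-C1 came out 0.24 Å too long.

Lengths alone do not tell how much bonding is left, and a convention is needed for that: by bond order is meant the Wiberg bond order in the IAO basis, by charge the IAO charge, at B3LYP-D3(BJ)/def2-SVP. In these terms the structure carries a bond order of 0.74 for C1-N9 at the transition state and a bond order of 0.57 for C7-C1. Counted as progress, C1-N9 stands at 73% of its change in bond order, while C7-C1 stands at 47% of its change in bond order. For the pair, the two forming and breaking bonds have made 60% of their change in bond order on average. Where does that put the saddle point along the path? The blind forecast that the transition state would be late holds: this is a late transition state.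

What remains is the height. A word on bookkeeping comes with it: energies are given in electronic energy at ωB97M-V/def2-TZVP//B3LYP-D3(BJ)/def2-SVP in the gas phase, unless something else is named, and a barrier is counted from the minimum at the reactant end of the path. The product end is reached with a reaction energy in electronic energy between the minima at the two ends of the path at ωB97M-V/def2-TZVP//B3LYP-D3(BJ)/def2-SVP in the gas phase that comes to 56.5 kcal/mol. The climb to the saddle point comes out as a barrier of 93.2 kcal/mol in electronic energy above the minimum at the reactant end of the path at ωB97M-V/def2-TZVP//B3LYP-D3(BJ)/def2-SVP in the gas phase. Against that figure, the blind forecast of 52.0 kcal/mol for the barrier in electronic energy above the minimum at the reactant end of the path at ωB97M-V/def2-TZVP//B3LYP-D3(BJ)/def2-SVP in the gas phase came out 41.2 kcal/mol too low.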